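`COC(=O)[C:1]#[N+:3][N-:7]C.CC[N:6]=[C:5]=[S:9]`

One partner has C1 carrying the methyl ester group and triply bonded to N3, which bears the formal positive charge; N3 is joined to N7, which bears the formal negative charge and a methyl group. In the other partner, the ethyl group sits on N6, which is doubly bonded to C5, and C5 is doubly bonded to the terminal atom S9. C1 and N7 are the two ends of the chain C1, N3, N7, while C5 and S9 are neighbours. The reaction as drawn is `COC(=O)[C:1]#[N+:3][N-:7]C.CC[N:6]=[C:5]=[S:9]>>CC/[N:6]=[c:5]1\[n:7](C)[n:3][c:1](C(=O)OC)[s:9]1`. The step drawn here, read from left to right, is a 1,3-dipolar cycloaddition of a nitrile imine to an isothiocyanate. In the product, C1-S9 and N7-C5 close a five-membered ring that holds C1, N3, N7, C5 and S9; N6 stays outside that ring, doubly bonded to C5. S9-C5 drops to a single bond, and C1-N3 drops from a triple to a double bond. At the saddle point, five of the six labelled atoms form a ring, and C5-N6, a bond that is drawn double on both sides and changes only in its computed order, lies outside it.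

The saddle point and the minima on both sides were optimised at B3LYP-D3(BJ)/def2-SVP, in gas phase; every other level is a single point on those geometries. How high is the barrier of this step, and how far does that number differ from level to level? What reaction energy stands beside it at each level?

Unless something else is named, barriers are counted from the separated molecules and given in electronic energy, in the gas phase, at B3LYP-D3(BJ)/def2-SVP. Two levels carry the same family name as the geometry's own level. Going from B3LYP-D3(BJ)/def2-SVP to B3LYP/def2-SVP//B3LYP-D3(BJ)/def2-SVP, in electronic energy in the gas phase, raises the barrier, counted from the separated molecules, by 7.6 kcal/mol. Going from B3LYP-D3(BJ)/def2-SVP to B3LYP-D3(BJ)/6-31G(d)//B3LYP-D3(BJ)/def2-SVP, in electronic energy in the gas phase, moves the barrier, counted from the separated molecules, by 0.1 kcal/mol: the two values count as about the same. Two further levels carry other names. Going from B3LYP-D3(BJ)/def2-SVP to M06-2X/6-311+G(d,p)//B3LYP-D3(BJ)/def2-SVP, in electronic energy in the gas phase, raises the barrier, counted from the separated molecules, by 4.1 kcal/mol. Going from B3LYP-D3(BJ)/def2-SVP to PBE0-D3(BJ)/def2-TZVP//B3LYP-D3(BJ)/def2-SVP, in electronic energy in the gas phase, raises the barrier, counted from the separated molecules, by 2.2 kcal/mol.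

How high, then, does the barrier stand at each level? Level after level on the same structures (the saddle point and the minima on both sides, from B3LYP-D3(BJ)/def2-SVP), the barrier in electronic energy above the separated molecules in the gas phase reads 2.5 kcal/mol at B3LYP-D3(BJ)/def2-SVP, 10.1 kcal/mol at B3LYP/def2-SVP, 2.4 kcal/mol at B3LYP-D3(BJ)/6-31G(d), 6.6 kcal/mol at M06-2X/6-311+G(d,p) and 4.7 kcal/mol at PBE0-D3(BJ)/def2-TZVP.

Now the reaction energies, taken with the geometry's own level at the head of the sequence. The sequence opens with a -50.2 kcal/mol reaction energy in electronic energy between the separate, relaxed molecules of the two sides at B3LYP-D3(BJ)/def2-SVP in the gas phase. Next comes a -41.4 kcal/mol reaction energy in electronic energy between the separate, relaxed molecules of the two sides at B3LYP/def2-SVP//B3LYP-D3(BJ)/def2-SVP in the gas phase. Then stands a -50.4 kcal/mol reaction energy in electronic energy between the separate, relaxed molecules of the two sides at B3LYP-D3(BJ)/6-31G(d)//B3LYP-D3(BJ)/def2-SVP in the gas phase. The fourth entry is a -53.6 kcal/mol reaction energy in electronic energy between the separate, relaxed molecules of the two sides at M06-2X/6-311+G(d,p)//B3LYP-D3(BJ)/def2-SVP in the gas phase. The sequence closes with a -55.1 kcal/mol reaction energy in electronic energy between the separate, relaxed molecules of the two sides at PBE0-D3(BJ)/def2-TZVP//B3LYP-D3(BJ)/def2-SVP in the gas phase.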